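`[CH2:6]=[N+:3]=[N-:4].c1cc(C[C:1]#[CH:8])co1`

A single change separates the two reactions: one hydrogen on C6 of `C=[N+]=[N-]` is replaced by an ethyl group, giving `CCC=[N+]=[N-]`, and the alkyne `C#CCc1ccoc1` stays the same. The hydrogen member is drawn as `[CH2:6]=[N+:3]=[N-:4].c1cc(C[C:1]#[CH:8])co1>>c1cc(C[C:1]2=[CH:8][N:4]=[N:3][CH2:6]2)co1`, and the ethyl member as `CC[CH:6]=[N+:3]=[N-:4].c1cc(C[C:1]#[CH:8])co1>>CC[C@@H:6]1[N:3]=[N:4][CH:8]=[C:1]1Cc1ccoc1`. On the alkyne, C8 is the terminal carbon and C1 bears the methylene group that leads to the furan ring. Two bonds form in the same step, C6-C1 and N4-C8, and they close a five-membered ring of C1, C8, N4, N3 and C6. The ethyl group therefore sits directly on an atom that gains a bond, and N4 lies at the opposite end of the diazo unit.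

What does this replacement do to the barrier? What happens to the new bond at C6, and to the new bond at N4? Energies are given in electronic energy at ωB97M-V/def2-TZVP//B3LYP-D3(BJ)/def2-SVP in the gas phase and a barrier is counted from the separated molecules, unless something else is named. In the calculation, from the hydrogen member to the ethyl member the barrier in electronic energy above the separated molecules at ωB97M-V/def2-TZVP//B3LYP-D3(BJ)/def2-SVP in the gas phase goes down by 3.6 kcal/mol, from 16.4 kcal/mol to 12.8 kcal/mol.

The next thing to examine is the transition state of each member. The bond to ask about is C6-C1, formed at the carbon that carries the group; then comes N4-C8. By bond order is meant the Wiberg bond order in the IAO basis, at B3LYP-D3(BJ)/def2-SVP. How much of its change has each of these bonds made at the saddle point, and how evenly do the two change? The two members are about the same in the mean share of their change in bond order that the two forming bonds have made, the share of its change in bond order that C6-C1 has made, the share of its change in bond order that N4-C8 has made and the synchronicity, all at the transition state. The transition state is early in both members.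

The drawn products contain the finished ring, in which C6-N3 drops to a single bond and C1-C8 is drawn as a double bond. Where does each step end in energy? As computed, the reaction energy in electronic energy between the separate, relaxed molecules of the two sides at ωB97M-V/def2-TZVP//B3LYP-D3(BJ)/def2-SVP in the gas phase for the hydrogen member, -57.3 kcal/mol, is higher than that for the ethyl member, -60.4 kcal/mol.

A second look at the barriers remains: in the calculation, the barrier in electronic energy above the separated molecules at B3LYP-D3(BJ)/def2-SVP in the gas phase for the hydrogen member, 12.9 kcal/mol, is higher than that for the ethyl member, 9.2 kcal/mol.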